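Can you take me through this reaction, from the two structures to the ring: `CS(=O)(=O)[N:6]=[N+:2]=[N-:8].OC[C:7]#[CH:4]>>CS(=O)(=O)[n:6]1[n:2][n:8][c:7](CO)[cH:4]1`?

Gladly, and we start with the bonds. Two bonds have to be made, N6-C4 and N8-C7, and no bond is drawn as breaking outright.

Now read the structures atom by atom. N6 is the azide nitrogen that carries the sulfonyl group, with a methyl group and two oxygens on the sulfur. N2 is the middle nitrogen of the azide and bears the formal positive charge. N8 is the terminal nitrogen and bears the formal negative charge. In the alkyne, C4 and C7 are the two carbons of the triple bond: C4 is the terminal carbon and bears a hydrogen, and C7 bears the hydroxymethyl group. The product holds a five-membered ring of three nitrogens and two carbons. In that ring, N6 is bonded to N2 and C4, N8 is bonded to N2 and C7, and the sulfonyl group stays on N6 while the hydroxymethyl group stays on C7.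

As drawn, from left to right, this step is a 1,3-dipolar cycloaddition of an azide to an alkyne.

Now we walk the path from the reactant end. For the energies on this walk, unless the sentence names something else, read every energy as electronic energy at B3LYP-D3(BJ)/def2-SVP in the gas phase and every barrier as measured from the complex of the two partners. For the bonds, the bond orders are of Wiberg's kind, in the IAO basis and the charges are IAO charges.

Look at the atom pairs N6 and C4, and N8 and C7. Once 26% of the stretch of the path in which the bonds change lies behind, the electronic energy at B3LYP-D3(BJ)/def2-SVP in the gas phase has come to 20.7 kcal/mol above the complex of the two partners; N6-C4 measures 2.21 Å (bond order 0.24), N8-C7 measures 2.26 Å (0.25).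

Where does the transition state lie? 29% of the stretch of the path in which the bonds change lies before the transition state.

How high is the transition state at which N6 meets C4 and N8 meets C7? The calculation finds a barrier that comes to 20.8 kcal/mol in electronic energy above the complex of the two partners at B3LYP-D3(BJ)/def2-SVP in the gas phase. Beside it stands a barrier that comes to 23.5 kcal/mol in electronic energy above the complex of the two partners at ωB97M-V/def2-TZVP//B3LYP-D3(BJ)/def2-SVP in the gas phase.

How far have N6-C4 and N8-C7 come at the transition state? The two forming bonds have made 22% of their change in bond order at the transition state, on average: by that measure (under 40% early, over 60% late) it is early; where it lies on the way, in per cent of the stretch, is another measure.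

Which of N6-C4 and N8-C7 has come further there? At the transition state, N6-C4 and N8-C7 are about equally far along.

Do N6-C4 and N8-C7 change together or one after the other? Along the path N8-C7 and N6-C4 change together.

For N6-C4 and N8-C7, along the path the bonds change in one stage.

Past the transition state, look again at the same atom pairs, N6 and C4, and N8 and C7. Once 73% of the stretch of the path in which the bonds change lies behind, the electronic energy at B3LYP-D3(BJ)/def2-SVP in the gas phase has come to 14.2 kcal/mol below the complex of the two partners; N6-C4 measures 1.71 Å (bond order 0.87), N8-C7 measures 1.68 Å (0.92).

The point at 73% of that stretch is not the path's end: its energy stands 46.9 kcal/mol above the minimum at the product end of the path. The step as drawn carries a -61.1 kcal/mol reaction energy in electronic energy between the minima at the two ends of the path at B3LYP-D3(BJ)/def2-SVP in the gas phase.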